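A: Start from `N[c:9]1[nH][o:7][c:4](=[O:3])[cH:1]1`. It is a ring of five atoms: C9 carries the amino group and is joined to the ring nitrogen, which bears a hydrogen and is bonded to O7. O7 is bonded to C4, the carbonyl carbon with O3 outside the ring, and C1, with its one hydrogen, links C4 to C9.

B: And the product?

A: `N[C@:9]1([CH:1]=[C:4]=[O:3])N[O:7]1`. C9 now sits in a ring of three atoms with the nitrogen and O7, keeps the amino group, and carries a side chain running from C1 through C4 to O3.

B: So which bonds change?

A: C9-O7 forms and C4-O7 breaks. C9-C1 drops to a single bond, and C4-C1 rises to a double bond. At the saddle point the reacting atoms form a ring of four atoms.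

B: O7 moves from C4 to C9, then. How high is the climb, and by which convention do we count it?

A: For the convention, what follows is electronic energy at B3LYP-D3(BJ)/def2-SVP in the gas phase wherever nothing else is named, with each barrier counted from the minimum at the reactant end of the path. The geometries were optimised there, and the calculation gives a barrier of 65.3 kcal/mol in electronic energy above the minimum at the reactant end of the path at B3LYP-D3(BJ)/def2-SVP in the gas phase.

B: Where does the product end lie?

A: The calculation gives a reaction energy of 49.6 kcal/mol in electronic energy between the minima at the two ends of the path at B3LYP-D3(BJ)/def2-SVP in the gas phase.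

B: What does the same functional give once its dispersion term is left out, as a single point on those geometries?

A: The calculation gives a barrier of 65.2 kcal/mol in electronic energy above the minimum at the reactant end of the path at B3LYP/def2-SVP//B3LYP-D3(BJ)/def2-SVP in the gas phase. Against the geometry's own level, going from B3LYP-D3(BJ)/def2-SVP to B3LYP/def2-SVP//B3LYP-D3(BJ)/def2-SVP, in electronic energy in the gas phase, moves the barrier, counted from the minimum at the reactant end of the path, by 0.1 kcal/mol, which counts as about the same. For the two ends it gives a reaction energy of 49.2 kcal/mol in electronic energy between the minima at the two ends of the path at B3LYP/def2-SVP//B3LYP-D3(BJ)/def2-SVP in the gas phase.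

B: Now change functional and basis set. How high is the barrier then, and where is the product?

A: The calculation gives a barrier of 67.2 kcal/mol in electronic energy above the minimum at the reactant end of the path at M06-2X/def2-TZVP//B3LYP-D3(BJ)/def2-SVP in the gas phase. For the two ends it gives a reaction energy of 44.6 kcal/mol in electronic energy between the minima at the two ends of the path at M06-2X/def2-TZVP//B3LYP-D3(BJ)/def2-SVP in the gas phase.

B: And the shift in the barrier?

A: As the calculation has it, going from B3LYP-D3(BJ)/def2-SVP to M06-2X/def2-TZVP//B3LYP-D3(BJ)/def2-SVP, in electronic energy in the gas phase, raises the barrier, counted from the minimum at the reactant end of the path, by 1.8 kcal/mol.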